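`CC[N:5]=[N+:4]=[N-:7].CS(=O)(=O)/[CH:1]=[CH:2]/C>>CC[N:5]1[N:4]=[N:7][C@H:1](S(C)(=O)=O)[C@H:2]1C`

`CC[N:5]=[N+:4]=[N-:7].C/[CH:2]=[CH:1]/C>>CC[N:5]1[N:4]=[N:7][C@@H:1](C)[C@@H:2]1C`

The two reactions shown share their class: either one, taken from left to right as drawn, is a 1,3-dipolar cycloaddition of an azide to an alkene.

The methylsulfonyl member and the methyl member share their azide, with an ethyl group on N5 of the chain N5, N4, N7, and in each the alkene carbon C2 carries a methyl group. On the left-hand side of each reaction stand two separate molecules: this azide and an alkene with its double bond between C1 and C2. On the right-hand side stands one molecule, a five-membered ring of N5, N4, N7, C1 and C2. The right-hand side has two bonds that the left-hand side lacks: N5-C2 forms, and N7-C1 forms. C2-C1 drops to a single bond, and N5-N4 drops to a single bond. The plus charge on N4 and the minus charge on N7 of the azide are gone from the ring. One group is changed: C1 carries a methylsulfonyl group in the methylsulfonyl member and a methyl group in the methyl member. That group is bonded directly to C1, an atom whose bonds change, on the left-hand side and on the right-hand side, where C1 is the ring carbon between N7 and C2.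

What is compared throughout is the electronic reaction energy in the gas phase; the structures of reactants and products were optimised once, at B3LYP-D3(BJ)/def2-SVP, and both levels use them; a reaction energy is, for both members, the difference between the separate, relaxed molecules of the two sides, left-hand side subtracted from right-hand side; lower means further towards the negative; at 1.0 kcal/mol or less apart, two reaction energies are too close to call. At B3LYP-D3(BJ)/def2-SVP the reaction energy of the methylsulfonyl member is -33.2 kcal/mol and that of the methyl member -29.0 kcal/mol: a difference of 4.2 kcal/mol, and the methylsulfonyl member lies lower. The methylsulfonyl member has a reaction energy of -23.8 kcal/mol at B3LYP-D3(BJ)/def2-TZVP, the methyl member one of -22.6 kcal/mol, so that the methylsulfonyl member lies 1.2 kcal/mol lower. Run the methyl member's reaction forwards and the methylsulfonyl member's backwards, on paper: the energy of that exchange is the methyl member's reaction energy less the methylsulfonyl member's. On going from B3LYP-D3(BJ)/def2-SVP to B3LYP-D3(BJ)/def2-TZVP the reaction energy of the methylsulfonyl member shifts by +9.4 kcal/mol, the one of the methyl member by +6.4 kcal/mol; the difference was +4.2 kcal/mol and becomes +1.2 kcal/mol: a change of 3.0 kcal/mol. In this class, where 490 pairs of 505 reactions are counted, signs aside, the median is 6.8 kcal/mol for a reaction energy's shift and 0.4 kcal/mol for a difference's change, and 0.9 kcal/mol bounds the change in eight pairs out of ten; a lower member can be named at B3LYP-D3(BJ)/def2-SVP in 350 pairs: at B3LYP-D3(BJ)/def2-TZVP the same member is lower in 299, the other in 1, and the call is too close in 50; that count includes this pair. For a pair of the class that was not counted, estimate the difference at B3LYP-D3(BJ)/def2-TZVP by the one at B3LYP-D3(BJ)/def2-SVP; eight times out of ten the two lie within 0.9 kcal/mol; the ranking is kept in 299 of 350 ranked pairs; for a single reaction energy the median shift is 6.8 kcal/mol, two times the difference's 0.4 kcal/mol or more; the accuracy of either level is not what these counts test. In this pair the difference changes by 3.0 kcal/mol, outside the rule's 0.9 kcal/mol; the ranking is the same both times: the methylsulfonyl member lies lower at B3LYP-D3(BJ)/def2-SVP and at B3LYP-D3(BJ)/def2-TZVP.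

How often such an estimate holds was counted on some computed cases of the class; for further cases it may hold less often.

With the geometries unchanged, a better level, ωB97M-V/def2-TZVP, gives reaction energies of -32.8 kcal/mol for the methylsulfonyl member and -32.4 kcal/mol for the methyl member.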